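`[CH2:1]=[N+:3]=[N-:9].COC(=O)[CH:2]=[C:5](C)C>>COC(=O)[C@H:2]1[N:9]=[N:3][CH2:1][C:5]1(C)C`

`[CH2:1]=[N+:3]=[N-:9].CC(=O)O[CH:2]=[C:5](C)C>>CC(=O)O[C@@H:2]1[N:9]=[N:3][CH2:1][C:5]1(C)C`

Each of the two reactions drawn here, read from left to right, is a 1,3-dipolar cycloaddition of a diazo compound to an alkene.

The methoxycarbonyl member and the acetoxy member share one diazo partner, diazomethane, a chain of C1, N3 and N9 with a formal positive charge on N3 and a formal negative charge on N9. Their alkene partners share the carbon-carbon double bond C5-C2, in which C5 carries two methyl groups and C2 carries one hydrogen atom. In both reactions two bonds form, C1-C5 and N9-C2. C1-N3 drops to a single bond, and C5-C2 drops to a single bond. The one group that is changed stands directly on C2, an atom that receives a new bond. In the methoxycarbonyl member it is a methoxycarbonyl group, attached to C2 through its carbonyl carbon; in the acetoxy member it is an acetoxy group, attached to C2 through an oxygen atom. Each product is a five-membered ring without formal charges, closed through C1, N3, N9, C2 and C5, with a double bond between N3 and N9. In that ring C5 keeps its two methyl groups and stands between C1 and C2, and C2 holds the changed group and stands next to N9.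

A gap is called only where it is larger than 1.0 kcal/mol; both levels are asked on one set of geometries, optimised at B3LYP-D3(BJ)/def2-SVP; every barrier below is an electronic energy in the gas phase; the two barriers have one kind of zero: the separated molecules. At M06-2X/def2-TZVP the calculation gives 16.4 kcal/mol for the methoxycarbonyl member and 22.8 kcal/mol for the acetoxy member; the gap is 6.4 kcal/mol, and the lower barrier is the methoxycarbonyl member's. The methoxycarbonyl member comes to a barrier of 15.3 kcal/mol at ωB97M-V/def2-TZVP, the acetoxy member to one of 21.2 kcal/mol, a gap of 5.9 kcal/mol with the methoxycarbonyl member as the lower. The methoxycarbonyl member's barrier moves by -1.1 kcal/mol from M06-2X/def2-TZVP to ωB97M-V/def2-TZVP, the acetoxy member's by -1.6 kcal/mol; taken as the acetoxy member's barrier less the methoxycarbonyl member's, the gap is +6.4 kcal/mol at M06-2X/def2-TZVP and +5.9 kcal/mol at ωB97M-V/def2-TZVP, a move of 0.5 kcal/mol. Taking the counted pairs of the class together, 131 pairs of 148 reactions, a gap moves by 0.3 kcal/mol in the median where a barrier moves by 1.2 kcal/mol (sizes alone), and by 0.6 kcal/mol or less in eight pairs of ten; among the 109 pairs with a called gap at M06-2X/def2-TZVP the order is the same at ωB97M-V/def2-TZVP for 108, the other way round for none and too close to call for 1; this pair is among those counted. Turning to a further pair of the class, what the gap is at M06-2X/def2-TZVP serves as the estimate at ωB97M-V/def2-TZVP, and 0.6 kcal/mol is what eight of ten keep within; a barrier by itself moves by 1.2 kcal/mol in the median, at least twice as far as a gap (0.3 kcal/mol); the 0.6 kcal/mol comes from the spread of the gaps' moves and holds nothing of the error of either level. Worked on this pair: a move of 0.5 kcal/mol, within the 0.6 kcal/mol that eight of ten keep; and the order stands: the lower barrier is the methoxycarbonyl member's at M06-2X/def2-TZVP and at ωB97M-V/def2-TZVP.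

How often such an estimate holds was counted on some computed cases of the class; for further cases it may hold less often.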